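`O=[C:4]([N:2]=[N+:3]=[N-:6])[CH:7]1CC1`

Start at the carbonyl carbon, C4 in the labels. It carries three things: the oxygen of the carbonyl group, the azide group through N2, and the cyclopropane ring through C7. The reaction as drawn is `O=[C:4]([N:2]=[N+:3]=[N-:6])[CH:7]1CC1>>[N:6]#[N:3].O=[C:4]=[N:2][CH:7]1CC1`. Read the azide outward from C4: N2 is the nitrogen bonded to the carbon, N3 in the middle bears the formal plus charge, and N6 at the end bears the formal minus charge. C7 is a ring carbon with one hydrogen, and the other two ring carbons are plain methylene groups with no label on them. The ring has three members on both sides of the arrow.

Now go through the two sides atom by atom. On the right, N3 and N6 have left as a molecule of nitrogen, and N2 stays on the organic fragment, so N2-N3 breaks. C7 has changed partners: on the left it is bonded to C4, on the right to N2. So C7-C4 breaks and C7-N2 forms, and the ring goes with C7 from carbon to nitrogen. C4 stays bonded to N2, and C4-N2 rises to a double bond, which gives the isocyanate group, with C4 double-bonded to both the oxygen and N2. N3-N6, a double bond as drawn on the left, ends as the triple bond of nitrogen. The formal charges on N3 and N6 are gone on the right, where every drawn atom is neutral. All of these changes belong to the same step, written with a single arrow.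

No structure was relaxed in a solvent: each number there rests on single points at the gas-phase geometries and is set against the gas phase; energies are electronic, at B3LYP-D3(BJ)/def2-SVP, the barrier counted from the minimum at the reactant end of the path; 0.5 kcal/mol or less counts as about the same. The calculation gives this step a barrier of 40.7 kcal/mol in the gas phase. Both products stand on the right of the arrow, the nitrogen from N3 and N6 and the isocyanate from the rest. For acetonitrile, the conductor-like model lowers the barrier by 1.8 kcal/mol; SMD lowers it by 1.2 kcal/mol. The carbonyl oxygen on C4 carries no label and stays where it is drawn on both sides. For toluene, the conductor-like model lowers the barrier by 1.0 kcal/mol; SMD lowers it by 0.3 kcal/mol: the second counts as about the same as in the gas phase. In the conductor-like model the barrier comes out 0.8 kcal/mol lower in acetonitrile than in toluene. The charges are IAO charges. The labelled atoms as drawn are the carbonyl carbon C4, the ring carbon C7 and the azide nitrogens N2, N3 and N6, and the bonds that change at them are C7-N2, C7-C4, N2-N3, C4-N2 and N3-N6. The labelled atoms bear 0.44 e less charge, whatever its sign, at the transition state than at the reactant end of the path. Take 100 steps computed alike whose labelled atoms bear over 0.10 e less charge, signs aside, at the transition state: acetonitrile in the conductor-like model lowers the barrier in 31 of them, leaves it about the same in 36 and raises it in 33; this step is among the 31 with the lower barrier; in SMD acetonitrile lowers this step's barrier. With the geometries unchanged, a better level, ωB97M-V/def2-TZVP, gives this step a gas-phase barrier of 31.8 kcal/mol.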